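Notes to self on this rearrangement. Start from the drawing of `C#[C:4][C:9](C)(N)[C-:5]=[NH2+:8]`. C9 is a quaternary carbon: it carries a methyl group, an amino group, the ethynyl group through C4, and C5. C5 is drawn with a negative formal charge and has only two neighbours, C9 and N8. N8 is drawn with a positive formal charge, two hydrogens and a double bond to C5. C4 is the inner carbon of the alkyne, and the terminal alkyne carbon keeps its hydrogen throughout.

The product is `C#[C:4]/[C:5]([NH2:8])=[C:9](\C)N`. Here the ethynyl group sits on C5, next door to where it started. Read bond by bond: C9-C4 breaks, C5-C4 forms, C5-C9 rises to a double bond, and C5-N8 drops to a single bond. So the alkynyl group shifts from one carbon to its neighbour, the formal charges vanish, and what is left is an alkene with an amino group on each carbon. At the saddle point C4, C5 and C9 form a three-membered ring of reacting atoms, and C5-N8 is the changing bond that lies outside that ring.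

The saddle point and the minima on both sides of it were optimised at B3LYP-D3(BJ)/def2-SVP; the two other levels are single points on those geometries. Questions for later reading: how high is the barrier for the shift, and what does each change of level do to that number?

Convention before any energy: what follows is electronic energy at B3LYP-D3(BJ)/def2-SVP in the gas phase wherever nothing else is named, with each barrier counted from the minimum at the reactant end of the path.

Shifts come before the absolute values. For the M06-2X level, going from B3LYP-D3(BJ)/def2-SVP to M06-2X/def2-TZVP//B3LYP-D3(BJ)/def2-SVP, in electronic energy in the gas phase, raises the barrier, counted from the minimum at the reactant end of the path, by 2.7 kcal/mol. For the ωB97M-V level, going from B3LYP-D3(BJ)/def2-SVP to ωB97M-V/def2-TZVP//B3LYP-D3(BJ)/def2-SVP, in electronic energy in the gas phase, raises the barrier, counted from the minimum at the reactant end of the path, by 5.4 kcal/mol.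

Now the barriers themselves, in the same order of levels: the barrier in electronic energy above the minimum at the reactant end of the path in the gas phase, always with the saddle point and the minima on both sides as optimised at B3LYP-D3(BJ)/def2-SVP, comes to 23.3 kcal/mol at B3LYP-D3(BJ)/def2-SVP, 26.0 kcal/mol at M06-2X/def2-TZVP and 28.8 kcal/mol at ωB97M-V/def2-TZVP.

The energy of the whole step gets a paragraph of its own. At the geometry's own level the calculation finds a reaction energy of -45.1 kcal/mol in electronic energy between the minima at the two ends of the path at B3LYP-D3(BJ)/def2-SVP in the gas phase. The next level yields a reaction energy of -42.0 kcal/mol in electronic energy between the minima at the two ends of the path at M06-2X/def2-TZVP//B3LYP-D3(BJ)/def2-SVP in the gas phase. The third entry is a reaction energy of -39.2 kcal/mol in electronic energy between the minima at the two ends of the path at ωB97M-V/def2-TZVP//B3LYP-D3(BJ)/def2-SVP in the gas phase.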